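`C[S-:9].Fc1ccc([CH2:7][Br:5])cc1`

On seeing an anionic sulfur beside a benzylic bromide, the forecaster thought at once of a bimolecular substitution with attack from the side opposite the leaving group. The drawn structures fix the bookkeeping. The sulfur atom S9 carries the formal negative charge and one methyl group. The carbon C7 is a methylene group that joins a benzene ring to Br5, and a fluorine atom sits on the ring at the position opposite to that methylene group. The S9-C7 bond forms and the C7-Br5 bond breaks, and bromide leaves as a free anion.

The forecaster reasoned that a soft, polarizable sulfur anion should be well suited to a soft carbon-bromine electrophile. It reasoned further that the ring would conjugate with the orbital developing at the reacting carbon, and that this should make the climb easier than at a plain primary alkyl bromide. The fluorine atom was expected to change next to nothing. The forecaster argued that a polar medium without acidic hydrogens would leave the anion reactive, so that the barrier from the separated molecules should be low. For the geometry, the forecaster pictured a leaving-group bond stretched to a moderate degree, and it expected the new bond to sulfur to be still long. The forecaster judged that the two distances would come out equal, and it concluded that the transition state would be central.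

Now to the calculation, beginning with names: partner A is `C[S-:9]`, which bears S9, and partner B is `Fc1ccc([CH2:7][Br:5])cc1`, which bears Br5 and C7. The frontier orbitals come next, since they say in which direction electrons can pass between the two molecules. Here the gap from the HOMO of partner B to the LUMO of partner A at B3LYP-D3(BJ)/ma-def2-SVP (with p functions on hydrogen), 7.6 eV, is larger than the gap from the HOMO of partner A to the LUMO of partner B at B3LYP-D3(BJ)/ma-def2-SVP (with p functions on hydrogen), 3.4 eV.

The geometry of the saddle point is the next question. The optimised structure has a single imaginary frequency of 279i cm-1, and the motion belongs to the two reacting bonds: S9-C7 makes up 52% of the stretching of the two forming and breaking bonds in the imaginary mode, and C7-Br5 makes up 48% of the stretching of the two forming and breaking bonds in the imaginary mode. For the bond to sulfur the saddle point shows an S9-C7 distance of 2.92 Å at the transition state, against an S9-C7 distance of 1.84 Å at the product end of the path. On this distance, the blind forecast of 2.45 Å for S9-C7 at the transition state is 0.47 Å shorter than the calculated value. The bond to bromine starts from a C7-Br5 distance of 2.03 Å at the reactant end of the path and stands at a C7-Br5 distance of 2.33 Å at the transition state. The forecast of 2.45 Å for C7-Br5 is 0.12 Å longer than the calculated value and counts as a hit.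

How much bonding lies in these distances is a matter of bond orders and charges; by bond order is meant the Wiberg bond order in the IAO basis, by charge the IAO charge, at B3LYP-D3(BJ)/ma-def2-SVP (with p functions on hydrogen). The analysis assigns an S9-C7 bond order of 0.21 at the transition state and a C7-Br5 bond order of 0.58. Expressed as progress, S9-C7 has made 21% of its change in bond order, while C7-Br5 has made 36% of its change in bond order. For the pair, on average the two forming and breaking bonds stand at 29% of their change in bond order. As to where the saddle point lies on the way from reactants to products, the blind forecast that the transition state would be central does not hold: this is an early transition state.

The charges tell how the negative charge is distributed at that point. Sulfur goes from a charge of -0.91 e on S9 at the reactant end of the path to a charge of -0.70 e on S9 at the transition state. Bromine goes from a charge of -0.17 e on Br5 at the reactant end of the path to a charge of -0.48 e on Br5 at the transition state. Counted over whole molecules, partner A has given up 0.22 e of charge at the transition state.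

What remains is the energy. A convention is needed at this point: energies are given in electronic energy at ωB97M-V/def2-TZVP//B3LYP-D3(BJ)/ma-def2-SVP (with p functions on hydrogen) in a conductor-like polarizable continuum model of acetonitrile, unless something else is named, and a barrier is counted from the separated molecules; the geometries were optimised in that medium too. The overall change amounts to a reaction energy of -41.4 kcal/mol in electronic energy between the separate, relaxed molecules of the two sides at ωB97M-V/def2-TZVP//B3LYP-D3(BJ)/ma-def2-SVP (with p functions on hydrogen) in a conductor-like polarizable continuum model of acetonitrile. The medium acts on the height of the saddle point as well: going from the gas phase to a conductor-like polarizable continuum model of acetonitrile at B3LYP-D3(BJ)/ma-def2-SVP (with p functions on hydrogen), both on the geometries optimised in a conductor-like polarizable continuum model of acetonitrile, in electronic energy, raises the barrier, counted from the separated molecules, by 20.7 kcal/mol. The height itself depends on the functional chosen for the final energy. One hybrid functional yields a barrier of -1.1 kcal/mol in electronic energy above the separated molecules at B3LYP-D3(BJ)/def2-TZVP//B3LYP-D3(BJ)/ma-def2-SVP (with p functions on hydrogen) in a conductor-like polarizable continuum model of acetonitrile. A second one yields a barrier of 3.6 kcal/mol in electronic energy above the separated molecules at M06-2X/def2-TZVP//B3LYP-D3(BJ)/ma-def2-SVP (with p functions on hydrogen) in a conductor-like polarizable continuum model of acetonitrile. A range-separated functional yields a barrier of 5.5 kcal/mol in electronic energy above the separated molecules at ωB97X-D/def2-TZVP//B3LYP-D3(BJ)/ma-def2-SVP (with p functions on hydrogen) in a conductor-like polarizable continuum model of acetonitrile. The reference level of this text arrives at a barrier of 4.3 kcal/mol in electronic energy above the separated molecules at ωB97M-V/def2-TZVP//B3LYP-D3(BJ)/ma-def2-SVP (with p functions on hydrogen) in a conductor-like polarizable continuum model of acetonitrile. Regarding the height of the climb, the blind forecast of 10.0 kcal/mol for the barrier in electronic energy above the separated molecules at ωB97M-V/def2-TZVP//B3LYP-D3(BJ)/ma-def2-SVP (with p functions on hydrogen) in a conductor-like polarizable continuum model of acetonitrile lies 5.7 kcal/mol over the calculated value.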